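Notes to self on this step, for later. The forecaster saw the structures, the bonds that change, the level, the medium and the question, and it saw no number from the calculation. Start where it started, with the drawing: `C[N+:5](=[CH2:2])[N-:1]C(=O)C(F)(F)F.C[CH:7]=[CH2:6]>>C[N:5]1[CH2:2][CH2:6][C@H:7](C)[N:1]1C(=O)C(F)(F)F`. As drawn, from left to right, this step is a 1,3-dipolar cycloaddition of an azomethine imine to an alkene. Partner A is `[CH2:2]=[N+:5](C)[N-:1]C(=O)C(F)(F)F`, which bears N1, C2 and N5, and partner B is `[CH2:6]=[CH:7]C`, which bears C6 and C7.

In partner A, N5 carries a methyl group and is double-bonded to the methylene end C2, while N1 carries the formal negative charge and the trifluoroacetyl group. In partner B, C6 is the methylene end of the double bond and C7 carries the methyl group. Reading across the arrow, C2-C6 and N1-C7 are the two new bonds, while C2-N5 and C6-C7 each drop to a single bond. The product is `C[C@H]1CCN(C)N1C(=O)C(F)(F)F`, with a five-membered ring that holds the two nitrogens next to each other.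

Now the forecaster's line of thought, from the drawing alone. The forecaster reasoned that the acyl group on N1 would withdraw electron density and leave the dipole moderately electrophilic. The forecaster argued that this activation would bring the barrier somewhat below that of an unactivated parent system. The forecaster reasoned that the methylene end C2 would be the most electrophilic site of the dipole. The forecaster expected C6 to be the most nucleophilic alkene carbon. The forecaster expected C2-C6 to be the shorter forming bond at the transition state. The forecaster thought N1-C7 would stay longer since that bond would form to a secondary carbon. The forecaster concluded that the transition state would be central, given that the shorter forming bond would already be appreciably developed.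

Now the calculation, energy first. What follows is electronic energy at ωB97M-V/def2-TZVP on geometries from B3LYP-D3(BJ)/def2-SVP in the gas phase, with each barrier counted from the separated molecules, wherever nothing else is named. How high is the climb? The calculation gives an 11.4 kcal/mol barrier at ωB97M-V/def2-TZVP//B3LYP-D3(BJ)/def2-SVP in the gas phase, in electronic energy, above the separated molecules. The blind forecast of 17.0 kcal/mol for the barrier in electronic energy above the separated molecules at ωB97M-V/def2-TZVP//B3LYP-D3(BJ)/def2-SVP in the gas phase proved 5.6 kcal/mol too high. The step as a whole then comes with a -48.3 kcal/mol reaction energy at ωB97M-V/def2-TZVP//B3LYP-D3(BJ)/def2-SVP in the gas phase, in electronic energy, between the separate, relaxed molecules of the two sides. The path has a single stage, and its transition state is endo.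

What do the two new contacts measure at that saddle point? The optimised structure has C2-C6 measuring 2.17 Å at the transition state. The forecast of 2.20 Å for C2-C6 proved 0.03 Å too long, which counts as a hit. Turning to the contact at nitrogen, the same structure has N1-C7 measuring 2.38 Å. The forecast of 2.50 Å for N1-C7 proved 0.12 Å too long, which counts as a hit. For scale, the finished ring has C2-C6 measuring 1.53 Å at the product end of the path and N1-C7 measuring 1.49 Å.

Back to the two partners on their own, and their frontier orbitals. Partner A brings the HOMO of partner A at -6.7 eV at B3LYP-D3(BJ)/def2-SVP and the LUMO of partner A at -2.4 eV at B3LYP-D3(BJ)/def2-SVP. Partner B brings the HOMO of partner B at -7.0 eV at B3LYP-D3(BJ)/def2-SVP and the LUMO of partner B at 0.4 eV at B3LYP-D3(BJ)/def2-SVP. Pairing the orbitals across the two partners, the gap from the HOMO of partner A to the LUMO of partner B at B3LYP-D3(BJ)/def2-SVP, 7.2 eV, is larger than the gap from the HOMO of partner B to the LUMO of partner A at B3LYP-D3(BJ)/def2-SVP, 4.7 eV.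

Next come electrons and bonds, where the charges are IAO charges and the bond orders are of Wiberg's kind, in the IAO basis, at B3LYP-D3(BJ)/def2-SVP. How much charge has crossed between the partners? Partner A has taken up 0.09 e of charge at the transition state, and partner B has given up 0.09 e of charge at the transition state. And the atoms at the ends of the new bonds? The path runs from C2 with a charge of -0.16 e at the reactant end of the path to C2 with a charge of -0.12 e at the transition state. On the alkene side, it runs from C6 with a charge of -0.32 e at the reactant end of the path to C6 with a charge of -0.33 e at the transition state. At the other pair of atoms, it runs from N1 with a charge of -0.37 e at the reactant end of the path to N1 with a charge of -0.33 e at the transition state, and from C7 with a charge of -0.10 e at the reactant end of the path to C7 with a charge of -0.04 e at the transition state.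

The bonds themselves are the last thing to read. The saddle point carries C2-C6 with a bond order of 0.38 and N1-C7 with a bond order of 0.23. Put side by side, the bond order of N1-C7 at the transition state, 0.23, is smaller than that of C2-C6, 0.38. For the two bonds that end up single, the same structure has C2-N5 with a bond order of 1.41 at the transition state and C6-C7 with a bond order of 1.56. Scaled to the path from end to end, C2-C6 stands at 38% of its change in bond order, and N1-C7 stands at 24% of its change in bond order. The two forming bonds have made 31% of their change in bond order on average. On where the saddle point lies along the path: the blind forecast that the transition state would be central does not hold: this is an early transition state.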